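Which bonds have to be made, and which ones change, in `Cl[C:1]#[N+:5][N-:2]c1ccccc1.[CH2:6]=[CH2:4]>>Cl[C:1]1=[N:5][N:2](c2ccccc2)[CH2:4][CH2:6]1`? The step drawn here, read from left to right, is a 1,3-dipolar cycloaddition of a nitrile imine to an alkene. You need two new bonds: C1-C6 forms, and N2-C4 forms. Now, what are the molecules that carry them? Read the left-hand partner, `Cl[C:1]#[N+:5][N-:2]c1ccccc1`, along its chain of three reacting atoms. C1 bears a chlorine atom and is joined by a triple bond to N5. N5 carries a formal positive charge and is joined by a single bond to N2. N2 carries a formal negative charge and bears a phenyl ring. The chlorine and the phenyl ring stay attached as drawn, on both sides of the arrow.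

And the other partner? It is ethene, `[CH2:6]=[CH2:4]`. C6 and C4 are its two methylene ends, joined by a double bond, with no substituent on either carbon. The two carbons are alike as drawn; the labels tell them apart. You can now pair the atoms: the two ends of the three-atom chain, C1 and N2, meet C6 and C4 respectively.

What happens to the bonds already there? C1-N5 drops to a double bond. C6-C4 drops to a single bond. The link between the two nitrogens is drawn single on both sides of the arrow, and no bond is drawn as broken.

What is new in the product, `Cl[C:1]1=[N:5][N:2](c2ccccc2)[CH2:4][CH2:6]1`? A five-membered ring has closed, and both formal charges are gone. C1 now bears the chlorine, C6 and a double bond to N5, while N2 bears the phenyl ring, N5 and C4.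

Electronic energies in the gas phase, barriers from the complex of the two partners; both levels on geometries from B3LYP-D3(BJ)/def2-SVP. At B3LYP-D3(BJ)/def2-SVP the saddle point lies 0.8 kcal/mol below the separated molecules and above the complex to which they first bind, 3.6 kcal/mol below them: the barriers here count from that complex. One caution: in a basis of this size each partner borrows the other's basis functions once the two are close, which lowers the complex and the transition state by a few kcal/mol against the separated molecules (basis-set superposition). From B3LYP-D3(BJ)/def2-SVP to B3LYP-D3(BJ)/def2-TZVP this step's barrier goes from 2.8 kcal/mol to 3.7 kcal/mol: by +0.9 kcal/mol. The class's own record, 285 steps computed alike: a median move of +0.7 kcal/mol, eight of ten from +0.1 kcal/mol to +1.5 kcal/mol: this step lies inside that span. For a next step of this class computed alike: add the class's median to the barrier at B3LYP-D3(BJ)/def2-SVP and allow for 0.8 kcal/mol: in eight of ten or more of these steps the sum lay that near the barrier at B3LYP-D3(BJ)/def2-TZVP. For this step the sum is 3.5 kcal/mol and the barrier at B3LYP-D3(BJ)/def2-TZVP 3.7 kcal/mol: 0.2 kcal/mol apart, within the allowance; taken as it is, the barrier at B3LYP-D3(BJ)/def2-SVP misses that at B3LYP-D3(BJ)/def2-TZVP by 0.9 kcal/mol; this step is itself among the 285 steps counted.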